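`CC(C)/[CH:2]=[CH:6]/[CH2:7][O:3][C:4]#[N:1]>>CC(C)[C@@H:2]([CH:6]=[CH2:7])[N:1]=[C:4]=[O:3]`

`COC/[CH:2]=[CH:6]/[CH2:7][O:3][C:4]#[N:1]>>COC[C@H:2]([CH:6]=[CH2:7])[N:1]=[C:4]=[O:3]`

Read from left to right, both reactions drawn here are of one class: each is a [3,3]-sigmatropic rearrangement of an allylic cyanate or thiocyanate to an isocyanate or isothiocyanate.

The isopropyl member and the methoxymethyl member share the same working part: a chain of three carbons, with the alkene between C2 and C6 and the methylene carbon C7 next to it. C7 carries oxygen O3, and O3 carries the cyano group, C4 and N1. In both reactions the N1-C2 bond forms and the O3-C7 bond breaks. The C6-C2 bond drops to a single bond, the C7-C6 bond and the C4-O3 bond each rise to a double bond, and N1-C4 drops from a triple to a double bond. The one group changed is the one on C2: isopropyl in the isopropyl member, methoxymethyl in the methoxymethyl member. C2 is an atom that gains a bond, so the group sits directly on a reacting atom. Each product is an isocyanate with nitrogen N1 on C2, and C2 also bears a vinyl group made of C6 and C7.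

Both members' barriers are counted from the reactant at its lowest located minimum; each structure is the one optimised at B3LYP-D3(BJ)/def2-SVP, whatever the level of its energy; the kind of energy and the medium stay the same throughout: electronic energy, in the gas phase; two barriers that lie 1.0 kcal/mol or less apart count as too close to call.

The isopropyl member's barrier stands at 13.1 kcal/mol and the methoxymethyl member's at 14.8 kcal/mol at B3LYP-D3(BJ)/def2-SVP; between the two lies a gap of 1.7 kcal/mol, the isopropyl member being the lower.

At B3LYP-D3(BJ)/def2-TZVP the calculation gives 11.3 kcal/mol for the isopropyl member and 12.4 kcal/mol for the methoxymethyl member: the isopropyl member has the lower barrier, by 1.1 kcal/mol.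

With the change of level the isopropyl member's barrier moves by -1.8 kcal/mol and the methoxymethyl member's by -2.4 kcal/mol; the methoxymethyl member's barrier less the isopropyl member's makes a gap of +1.7 kcal/mol before the change and of +1.1 kcal/mol after, a move of 0.6 kcal/mol.

Over 206 counted pairs, made of 148 reactions of this class, a single barrier moves by a median of 2.0 kcal/mol, the gap of a pair by a median of 0.4 kcal/mol, signs left aside; eight of ten gaps stay within 0.7 kcal/mol; counted over the 141 pairs whose gap is called at B3LYP-D3(BJ)/def2-SVP: the same order at B3LYP-D3(BJ)/def2-TZVP in 134, the other order in none, too close to call in 7; this pair is among those counted.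

Where a further pair of the class comes in, the gap at B3LYP-D3(BJ)/def2-SVP carries over to B3LYP-D3(BJ)/def2-TZVP as it is, within 0.7 kcal/mol in eight cases of ten; the barriers themselves move at least twice as far: 2.0 kcal/mol in the median against 0.4 kcal/mol; these numbers leave aside how near either level comes to the truth.

Here the gap moves by 0.6 kcal/mol, which is within the allowance of 0.7 kcal/mol; and the order stands: the lower barrier is the isopropyl member's at B3LYP-D3(BJ)/def2-SVP and at B3LYP-D3(BJ)/def2-TZVP.

How often such an estimate holds was counted on some computed cases of the class; for further cases it may hold less often.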